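Let us begin with what the forecaster could see, and what not. It saw the two drawn structures, the list of bonds that change, and the level and medium of the calculation. It saw no energy, no length and no bond order. You are in the same position for a moment, so look with me.

The reactant is `C=N[C:4](=[O:3])[CH:1](O)[C:2](=C)C` and the product is `C=N[C:4]1([C:2](=C)C)[O:3][CH:1]1O`. What has to happen? C1 carries a hydroxyl group and the isopropenyl group, whose attaching atom is C2. Next to C1 stands the carbonyl carbon C4, with its oxygen O3 and the nitrogen of a methylene imine. The isopropenyl group moves over: C1-C2 breaks, and C4-C2 forms. The oxygen swings round, and C1-O3 forms. In the drawing C4-O3 drops to a single bond. The product therefore holds a ring of three atoms, namely C4, O3 and C1. The reacting atoms C1, C2, C4 and O3 form a ring of four atoms at the transition state.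

How did the forecast run from there? The forecaster reasoned that the reactant gives up a strong carbon-oxygen double bond for a small ring. The step should therefore cost energy, and the transition state was expected to lie toward the product side. The forecaster thought that the alkenyl carbon could bridge C1 and C4 and so ease the shift somewhat. It reasoned that the hydroxyl group would support C1 as its bond to C2 lengthens, and that the nitrogen would make C4 less willing to take the migrating carbon. With no acid and no catalyst, the oxygen would have to close onto C1 in the same motion. On that ground the forecaster expected a barrier of the size of thermal skeletal rearrangements. For the geometry, the forecaster pictured C1-O3 as already close to its ring length. It expected C1-C2 to be stretched a good way toward breaking, with C2 hovering between the two carbons.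

Now to the calculation, geometry to begin with. Where is the migrating carbon at the saddle point? The optimised structure has C1-C2 at 1.52 Å at the reactant end of the path, and then C1-C2 at 2.17 Å at the transition state. The forecast of 2.05 Å for C1-C2 was 0.12 Å too short, which counts as a hit. On the receiving side you find C4-C2 at 1.63 Å, against C4-C2 at 1.51 Å at the product end of the path.

And the oxygen? The computed structure shows C1-O3 at 2.27 Å at the transition state, where the ring bond will be C1-O3 at 1.42 Å at the product end of the path. The blind forecast of 1.60 Å for C1-O3 at the transition state was 0.67 Å too short.

How far has each bond come? A word on terms: by bond order is meant the Wiberg bond order in the IAO basis, by charge the IAO charge, at B3LYP-D3(BJ)/def2-SVP. For the departing bond, C1-C2 has made 79% of its change in bond order at the transition state. For the arriving carbon, C4-C2 has made 75% of its change in bond order. For the ring closure, C1-O3 has made 14% of its change in bond order. In the sequence, along the path C1-C2 changes before C1-O3, and along the path C4-C2 changes before C1-O3. Does that split the path into parts? In the calculation along the path the bonds change in one stage. You can also see what the charges do on the two atoms that are yet to join: there is C1 with a charge of 0.05 e at the reactant end of the path and C1 with a charge of 0.24 e at the transition state. The oxygen goes from O3 with a charge of -0.42 e at the reactant end of the path to O3 with a charge of -0.69 e at the transition state. Over the whole set, on average the three forming and breaking bonds stand at 56% of their change in bond order. On the place of the saddle point, the blind forecast that the transition state would be late does not hold: the transition state is central.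

What does all this cost? The convention comes before the energies: unless something else is named, an energy here is an electronic energy at ωB97M-V/def2-TZVP on geometries from B3LYP-D3(BJ)/def2-SVP in the gas phase, and a barrier is counted from the minimum at the reactant end of the path. Between the two ends the calculation finds an 18.1 kcal/mol reaction energy in electronic energy between the minima at the two ends of the path at ωB97M-V/def2-TZVP//B3LYP-D3(BJ)/def2-SVP in the gas phase. The climb to the saddle point is a barrier in electronic energy above the minimum at the reactant end of the path at ωB97M-V/def2-TZVP//B3LYP-D3(BJ)/def2-SVP in the gas phase that comes to 67.9 kcal/mol. The blind forecast of 58.0 kcal/mol for the barrier in electronic energy above the minimum at the reactant end of the path at ωB97M-V/def2-TZVP//B3LYP-D3(BJ)/def2-SVP in the gas phase was 9.9 kcal/mol too low.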